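`COC[C:1]1=[CH:3][CH:2]=[CH:7]C[CH2:9]1`

A: H9-C7 forms and H9-C9 breaks. That is the whole of the atom traffic in `COC[C:1]1=[CH:3][CH:2]=[CH:7]C[CH2:9]1>>COC[C:1]1=[CH:9]C[CH2:7][CH:2]=[CH:3]1`: one hydrogen leaves a ring methylene carbon and lands on the other end of the diene.

B: And the double bonds of `COCC1=CC=CCC1`?

A: They move along with it. C9-C1 rises to a double bond and C1-C3 drops to a single bond. C3-C2 rises to a double bond and C2-C7 drops to a single bond. The product `COC[C:1]1=[CH:9]C[CH2:7][CH:2]=[CH:3]1` is again a six-membered ring with a conjugated diene, and the methoxymethyl group is still on C1.

B: In the reactant C1 is an end of the diene, joined to C3. In the product it is an inner carbon of the diene, now doubly bonded to C9. Reactant and product are isomers with the same kinds of bonds. How high is the saddle point between them, and what separates the two minima?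

A: A word on conventions: what follows is electronic energy at B3LYP-D3(BJ)/def2-SVP in the gas phase wherever nothing else is named, with each barrier counted from the reactant at its lowest located minimum. The geometries of the saddle point and of both minima come from that same level. For the hydrogen shift the calculation finds a barrier of 44.2 kcal/mol in electronic energy above the reactant at its lowest located minimum at B3LYP-D3(BJ)/def2-SVP in the gas phase. Between the two isomers there is a reaction energy of 1.2 kcal/mol in electronic energy between the separate, relaxed molecules of the two sides at B3LYP-D3(BJ)/def2-SVP in the gas phase.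

B: How does the number look at other levels, as single points on those structures? Start with the other level in the same basis set.

A: There we have a barrier of 42.3 kcal/mol in electronic energy above the reactant at its lowest located minimum at PBE0-D3(BJ)/def2-SVP//B3LYP-D3(BJ)/def2-SVP in the gas phase. As for the shift, going from B3LYP-D3(BJ)/def2-SVP to PBE0-D3(BJ)/def2-SVP//B3LYP-D3(BJ)/def2-SVP, in electronic energy in the gas phase, lowers the barrier, counted from the reactant at its lowest located minimum, by 1.9 kcal/mol.

B: Now the three triple-zeta levels, beginning with the one nearest in name to the geometry's own.

A: It yields a barrier of 44.9 kcal/mol in electronic energy above the reactant at its lowest located minimum at B3LYP-D3(BJ)/def2-TZVP//B3LYP-D3(BJ)/def2-SVP in the gas phase, and going from B3LYP-D3(BJ)/def2-SVP to B3LYP-D3(BJ)/def2-TZVP//B3LYP-D3(BJ)/def2-SVP, in electronic energy in the gas phase, moves the barrier, counted from the reactant at its lowest located minimum, by 0.7 kcal/mol, which counts as about the same.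

B: Next in the row?

A: Next comes a barrier of 45.6 kcal/mol in electronic energy above the reactant at its lowest located minimum at M06-2X/def2-TZVP//B3LYP-D3(BJ)/def2-SVP in the gas phase. Against the geometry's own level, going from B3LYP-D3(BJ)/def2-SVP to M06-2X/def2-TZVP//B3LYP-D3(BJ)/def2-SVP, in electronic energy in the gas phase, raises the barrier, counted from the reactant at its lowest located minimum, by 1.4 kcal/mol.

B: And the remaining one?

A: The single points there come to a barrier of 46.1 kcal/mol in electronic energy above the reactant at its lowest located minimum at ωB97X-D/def2-TZVP//B3LYP-D3(BJ)/def2-SVP in the gas phase.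

B: What is the shift?

A: Going from B3LYP-D3(BJ)/def2-SVP to ωB97X-D/def2-TZVP//B3LYP-D3(BJ)/def2-SVP, in electronic energy in the gas phase, raises the barrier, counted from the reactant at its lowest located minimum, by 1.9 kcal/mol.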